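Look first at what sits on the reacting atoms in the drawing: `C[C:3](=O)[O:7]/[CH:9]=[CH:4]\[C:5](c1cccc(Cl)c1)=[O:1]>>C[C:3](=O)[O:1]/[C:5](c1cccc(Cl)c1)=[CH:4]\[CH:9]=[O:7]`. The step drawn here, read from left to right, is a 1,5-shift of an acyl group between the two oxygens of an enol ester of a 1,3-dicarbonyl compound.

On the left, an acetyl group, a methyl group on the carbonyl carbon C3, is tied through O7 to C9. C9 carries one hydrogen and a double bond to C4. C4 carries one hydrogen as well and links to the ketone carbon C5. C5 holds the carbonyl oxygen O1 and a benzene ring with a chlorine meta to the point of attachment. The molecule therefore has an acetate at one end of a chain of three carbons and a ketone at the other. As drawn, O7 and C5 stand on the same side of the double bond between C4 and C9.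

At C3, O1-C3 forms and O7-C3 breaks. The methyl group and the carbonyl oxygen on C3 stay where they are. The four bonds of the chain between the two oxygens all change order: O1-C5 drops to a single bond, C5-C4 rises to a double bond, C4-C9 drops to a single bond, and C9-O7 rises to a double bond. No hydrogen changes place, and the chlorinated ring stays on C5.

New on the right are an enol acetate at C5 and an aldehyde at C9. C5 now bears O1, with the acetyl group on it, along with the chlorinated ring and a double bond to C4. C9 bears its hydrogen and a double bond to O7. O1 and C9 are drawn on the same side of the double bond between C4 and C5.

Barriers from the reactant at its lowest located minimum, in electronic energy, in the gas phase, on geometries optimised at B3LYP-D3(BJ)/def2-SVP. This step's barrier is 14.5 kcal/mol at B3LYP-D3(BJ)/def2-SVP and 16.8 kcal/mol at ωB97M-V/def2-TZVP: it moves by +2.3 kcal/mol. Eight of ten of the 160 steps of its class computed alike show a move between +1.0 kcal/mol and +2.9 kcal/mol, with a median of +1.8 kcal/mol: this step lies inside that span. A next step of this class computed alike: its barrier at B3LYP-D3(BJ)/def2-SVP plus the class's median, give or take 1.1 kcal/mol, is what to expect at ωB97M-V/def2-TZVP: it held in eight of ten or more of these steps. Tried on this step: 16.3 kcal/mol expected, 16.8 kcal/mol found at ωB97M-V/def2-TZVP: off by 0.5 kcal/mol, inside the allowance.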